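We start with a ring of five atoms, the one in which the bonds change, and we write the whole step on the board so that everybody reads the same thing: `C[N-:6][N+:5]#[C:2]c1ccccc1.CC(=O)[C:3]#[CH:1]>>CC(=O)[c:3]1[c:2](-c2ccccc2)[n:5][n:6](C)[cH:1]1`. As drawn, from left to right, this step is a 1,3-dipolar cycloaddition of a nitrile imine to an alkyne. Let us walk around the ring. In the nitrile imine, N6 carries a methyl group and a negative formal charge, N5 carries a positive formal charge, and C2 carries the phenyl group. In the alkyne, C3 carries the acetyl group and C1 carries a hydrogen. In the product, C2-C3 is a new bond and N6-C1 is a new bond, so two bonds form and the ring closes. The drawn product has the phenyl group on C2, the acetyl group on C3 and the methyl group on N6, and C1 keeps its hydrogen.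

Now the board needs a number, and here we pause. How high is the barrier of this step? What does that figure refer to: which kind of energy, which starting point, which level? How far does it move when we keep the structures and change the method, and how far when a continuum surrounds them? One saddle point can carry several correct numbers, so we fix our convention. Energies are given in electronic energy at ωB97M-V/def2-TZVP//B3LYP-D3(BJ)/def2-SVP in the gas phase and a barrier is counted from the complex of the two partners, unless something else is named. For the saddle point of our ring, the calculation finds a barrier that comes to 6.9 kcal/mol in electronic energy above the complex of the two partners at ωB97M-V/def2-TZVP//B3LYP-D3(BJ)/def2-SVP in the gas phase.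

We leave every structure where it stands and change only the method behind the energy. The barrier in electronic energy above the complex of the two partners in the gas phase, always with the saddle point and the minima on both sides as optimised at B3LYP-D3(BJ)/def2-SVP, comes to 5.3 kcal/mol at B3LYP-D3(BJ)/def2-SVP, 4.2 kcal/mol at PBE0-D3(BJ)/def2-SVP, 7.7 kcal/mol at ωB97X-D/6-311+G(d,p) and 6.9 kcal/mol at ωB97M-V/def2-TZVP. Let us write the differences in a column beside those values. The opening entry runs like this: with B3LYP-D3(BJ)/def2-SVP as the reference, PBE0-D3(BJ)/def2-SVP//B3LYP-D3(BJ)/def2-SVP gives a barrier, counted from the complex of the two partners, that is 1.1 kcal/mol lower, in electronic energy in the gas phase. The next entry goes right under it: with B3LYP-D3(BJ)/def2-SVP as the reference, ωB97X-D/6-311+G(d,p)//B3LYP-D3(BJ)/def2-SVP gives a barrier, counted from the complex of the two partners, that is 2.4 kcal/mol higher, in electronic energy in the gas phase.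

Last, we surround the same structures with a continuum. At B3LYP-D3(BJ)/def2-SVP, in electronic energy, a conductor-like polarizable continuum model of acetonitrile in place of the gas phase moves the barrier, counted from the complex of the two partners, by 0.1 kcal/mol: the two values count as about the same. We keep the solvent and take its other model: at B3LYP-D3(BJ)/def2-SVP, in electronic energy, the SMD (solvation model based on density) continuum model of acetonitrile in place of the gas phase moves the barrier, counted from the complex of the two partners, by 0.1 kcal/mol: the two values count as about the same. Then we turn to the second solvent: at B3LYP-D3(BJ)/def2-SVP, in electronic energy, a conductor-like polarizable continuum model of toluene in place of the gas phase moves the barrier, counted from the complex of the two partners, by 0.0 kcal/mol: the two values count as about the same. Its other model closes the column: at B3LYP-D3(BJ)/def2-SVP, in electronic energy, the SMD (solvation model based on density) continuum model of toluene in place of the gas phase moves the barrier, counted from the complex of the two partners, by 0.2 kcal/mol: the two values count as about the same.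

Where does the step lead, once the ring has closed? We note a -107.7 kcal/mol reaction energy in electronic energy between the minima at the two ends of the path at B3LYP-D3(BJ)/def2-SVP in the gas phase. We also note a -112.7 kcal/mol reaction energy in electronic energy between the minima at the two ends of the path at ωB97M-V/def2-TZVP//B3LYP-D3(BJ)/def2-SVP in the gas phase.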